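`C[N:4](C)Cc1ccco1.C[CH2:9][Br:7]`

Student: How does the nitrogen N4 of this amine take up the ethyl group from the bromide, and how high is the barrier on the way?

Tutor: Let us take it slowly and begin with what is drawn. N4 carries two methyl groups and a methylene that links it to a furan ring. That ring has five members, one of them oxygen. C9 is a methylene carbon with a methyl group on one side and Br7 on the other. Here is the reaction as drawn: `C[N:4](C)Cc1ccco1.C[CH2:9][Br:7]>>C[N+:4](C)(Cc1ccco1)[CH2:9]C.[Br-:7]`. N4-C9 forms and C9-Br7 breaks, so N4 ends with four carbon neighbours and a formal positive charge, and Br7 leaves as the anion. As drawn, from left to right, this step is a Menshutkin reaction (an amine with an alkyl halide).

Before any calculation, what could one say from these structures? One would expect N4 to attack C9 and push out Br7 as bromide. The forecaster thought that the furan ring would pull only mildly on N4. It reasoned that N4 would stay a reasonably good nucleophile. The forecaster judged that the methyl group on C9 would slow the attack only slightly. It argued that the polar medium would reward the developing separation of charge and lower the barrier. From all this the forecaster inferred a barrier of its own estimate. The forecaster pictured a central transition state with N4-C9 partly formed and C9-Br7 stretched. The forecaster reasoned that C9-Br7 would change before N4-C9, since the nucleophile would be neutral and the leaving group would depart as an anion. It concluded that the path would run in one stage through one transition state, with no intermediate.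

Now we can leave the drawn structures and turn to the calculation. The level is B3LYP-D3(BJ)/ma-def2-SVP (with p functions on hydrogen) in a conductor-like polarizable continuum model of acetonitrile and the energies are given in electronic energy, unless something else is named; a barrier is counted from the complex of the two partners; the geometries were optimised in that medium too. Bond orders are Wiberg bond orders in the IAO basis.

Take the atoms N4, C9 and Br7: in the calculation, at 1% of the stretch of the path in which the bonds change the electronic energy at B3LYP-D3(BJ)/ma-def2-SVP (with p functions on hydrogen) in a conductor-like polarizable continuum model of acetonitrile is 2.6 kcal/mol above the complex of the two partners, with N4-C9 at 2.72 Å (bond order 0.04), C9-Br7 at 2.09 Å (0.87).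

Where does the transition state lie on this stretch? The transition state lies at 40% of the stretch of the path in which the bonds change. The blind forecast that the transition state would be central does not hold: the two forming and breaking bonds have made 38% of their change in bond order at the transition state, on average: by that measure (under 40% early, over 60% late) it is early; where it lies on the way, in per cent of the stretch, is another measure.

How high is the barrier there? The calculation gives a 14.3 kcal/mol barrier in electronic energy above the complex of the two partners at ωB97M-V/def2-TZVP//B3LYP-D3(BJ)/ma-def2-SVP (with p functions on hydrogen) in a conductor-like polarizable continuum model of acetonitrile. Along the path itself stands a 9.0 kcal/mol barrier in electronic energy above the complex of the two partners at B3LYP-D3(BJ)/ma-def2-SVP (with p functions on hydrogen) in a conductor-like polarizable continuum model of acetonitrile. The blind forecast of 22.0 kcal/mol for the barrier in electronic energy above the complex of the two partners at B3LYP-D3(BJ)/ma-def2-SVP (with p functions on hydrogen) in a conductor-like polarizable continuum model of acetonitrile lies 13.0 kcal/mol over the calculated value.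

Do N4-C9 and C9-Br7 change together or one after the other? The blind forecast that C9-Br7 would change before N4-C9 along the path has the numbers leaning in its favour: they put C9-Br7 ahead, though not by enough on every measure for a firm call. Bond by bond, C9-Br7 reaches half of its change at 42% of the stretch of the path in which the bonds change, and N4-C9 reaches half of its change at 57% of that stretch. On the shape of the path, the blind forecast that the path would run in one stage holds: the path has a single stage.

Now look again at N4 and Br7 around C9: at 95% of the stretch of the path in which the bonds change the electronic energy at B3LYP-D3(BJ)/ma-def2-SVP (with p functions on hydrogen) in a conductor-like polarizable continuum model of acetonitrile is 12.6 kcal/mol below the complex of the two partners, with N4-C9 at 1.70 Å (bond order 0.82), C9-Br7 at 2.96 Å (0.05). At 95% of that stretch the path is not yet at its end: the energy there lies 16.1 kcal/mol above the minimum at the product end of the path. In the calculation the step has a reaction energy of -28.7 kcal/mol in electronic energy between the minima at the two ends of the path at B3LYP-D3(BJ)/ma-def2-SVP (with p functions on hydrogen) in a conductor-like polarizable continuum model of acetonitrile.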